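In `CC(C)CC[C@:7]1([Cl:3])[N:6]=[N:2]1>>CC(C)CC[C:7][Cl:3].[N:6]#[N:2]`, two groups sit on the reacting carbon C7 beyond its ring bonds: a chlorine atom, Cl3, and an isopentyl chain joined through its methylene end. The neighbouring ring atoms N6 and N2 carry no substituent. As drawn, from left to right, this step is a loss of dinitrogen from a diazirine to a carbene. The left side is one molecule, the diazirine `CC(C)CC[C:7]1([Cl:3])[N:6]=[N:2]1`, with a three-membered ring. Its ring atoms are C7, N6 and N2, and N6 and N2 are joined by a drawn double bond. The right side is two molecules: the carbene `CC(C)CC[C:7][Cl:3]` and dinitrogen `[N:6]#[N:2]`. C7-N6 breaks and C7-N2 breaks, and no bond between two atoms is new. N6-N2 rises to a triple bond in dinitrogen, which holds N6 and N2 and no other atom. In the carbene, C7 has no bond to nitrogen and is bonded to two atoms, where the diazirine has four at the same carbon. Every atom on both sides is drawn without a formal charge. Throughout this class one molecule becomes two; the two reaction energies told here are taken between the separate, relaxed molecules of the two sides, as the product side's energy less the reactant side's; the level is B3LYP-D3(BJ)/def2-SVP in the gas phase, for geometries and harmonic frequencies too; 298.15 K, every species an ideal gas at 1 atm. This step's reaction energy is 15.6 kcal/mol in electronic energy and 1.2 kcal/mol in free energy: a correction of -14.4 kcal/mol. One molecule ends as two, so vibration has turned into free motion: the entropy term alone comes to -11.4 kcal/mol; zero-point energy and thermal enthalpy make up the other -3.0 kcal/mol of the correction. Class aside, over 8,144 computed steps in which one molecule becomes two, none larger than 24 non-hydrogen atoms, -15.1 kcal/mol is the median correction, and from -17.1 kcal/mol to -13.3 kcal/mol lie four in five; for a step whose class is not counted, that gives: electronic reaction energy less 15.1 kcal/mol, margin 2.0 kcal/mol. The margin is too narrow for some kinds of splitting, though, which take off about 18 kcal/mol. -14.3 kcal/mol is the median correction of 107 counted steps of this one class; four in five of them lie from -14.8 kcal/mol to -12.9 kcal/mol; the step told here stands inside that range. With the class known, take 14.3 kcal/mol off a further step's electronic reaction energy to get the one in free energy, with a margin of 1.4 kcal/mol, as far as that range reaches from the median; the two margins come from how far the corrections scatter; the error of the level itself is in neither. For this step the coarser estimate is 0.5 kcal/mol, the computed value 1.2 kcal/mol: 0.7 kcal/mol away, inside the coarser rule's margin of 2.0 kcal/mol. By the class's median, 15.6 kcal/mol less 14.3 kcal/mol, the estimate for this step is 1.3 kcal/mol: a gap of 0.1 kcal/mol to the computed 1.2 kcal/mol, inside the class's margin of 1.4 kcal/mol; here the class's rule comes nearer. B3LYP-D3(BJ)/def2-SVP puts this step's electronic reaction energy too high: on the same geometries ωB97M-V/def2-TZVP gives +9.8 kcal/mol. In free energy that makes -4.6 kcal/mol, which is downhill, not uphill.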